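Start with what sits on the reacting atoms, because that is what any chemist sees first. In `CC[N+:4](=[CH2:5])[O-:7]` the nitrogen N4 carries an ethyl group and a formal positive charge. Its neighbour C5 is a bare methylene end with two hydrogens, and O7 carries a formal negative charge. In `COc1cccc([C:1]#[CH:3])c1` the alkyne has two quite different ends: C1 carries a phenyl ring with a methoxy group meta to the alkyne, and C3 carries a single hydrogen. The nitrone offers C5 and O7, the alkyne offers C1 and C3, and two pairings are possible.

The substituted carbon at carbon path is drawn as `CC[N+:4](=[CH2:5])[O-:7].COc1cccc([C:1]#[CH:3])c1>>CC[N:4]1[CH2:5][C:1](c2cccc(OC)c2)=[CH:3][O:7]1`. Here C5-C1 forms and O7-C3 forms, and the product is `CC[N:4]1[CH2:5][C:1](c2cccc(OC)c2)=[CH:3][O:7]1`, with the aryl carbon C1 joined to C5. The substituted carbon at oxygen path is drawn as `CC[N+:4](=[CH2:5])[O-:7].COc1cccc([C:1]#[CH:3])c1>>CC[N:4]1[CH2:5][CH:3]=[C:1](c2cccc(OC)c2)[O:7]1`. Here C5-C3 forms and O7-C1 forms, and the product is `CC[N:4]1[CH2:5][CH:3]=[C:1](c2cccc(OC)c2)[O:7]1`, with the aryl carbon C1 joined to O7. Each product is a five-membered ring holding N4, O7 and a carbon-carbon double bond, and on each path C5-N4 drops to a single bond. The two rings differ in where the aryl group ends up.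

Which pairing deserves the bet? The forecaster reasoned that the bond from C5 would run ahead of the bond from O7. The forecaster reasoned that the alkyne carbon left waiting would carry partial positive or radical character. With C5 on C3, that character should sit on C1, and the aryl ring should stabilise it. With C5 on C1, the waiting carbon would be C3, and the ring should give it no help. The forecaster thought that the orbitals would point the same way, with C3 as the best acceptor end of the alkyne. The forecaster expected that the substituted carbon at oxygen path would have the lower barrier. The forecaster guessed a size for the gap as well.

Unless something else is named, barriers are counted from the separated molecules and given in electronic energy, in the gas phase, at ωB97M-V/def2-TZVP//B3LYP-D3(BJ)/def2-SVP. Concerning the two barriers, the blind forecast that the substituted carbon at oxygen path would have the lower barrier holds: the barrier in electronic energy above the separated molecules at ωB97M-V/def2-TZVP//B3LYP-D3(BJ)/def2-SVP in the gas phase on the substituted carbon at carbon path, 14.1 kcal/mol, is higher than that on the substituted carbon at oxygen path, 12.4 kcal/mol. The blind forecast of 2.5 kcal/mol for the gap by which the substituted carbon at oxygen path would lie below the other, both barriers taken in electronic energy above the separated molecules at ωB97M-V/def2-TZVP//B3LYP-D3(BJ)/def2-SVP in the gas phase, came out 0.8 kcal/mol too large, which counts as a hit.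

Now for what each saddle point looks like. The reacting atoms form a ring of five atoms at both transition states. The optimised structure on the substituted carbon at carbon path has 2.23 Å for C5-C1 and 2.00 Å for O7-C3 at the transition state of the substituted carbon at carbon path. Its counterpart on the substituted carbon at oxygen path has 2.11 Å for C5-C3 and 2.26 Å for O7-C1 at the transition state of the substituted carbon at oxygen path.

Next, how far have these bonds come? By bond order is meant the Wiberg bond order in the IAO basis, at B3LYP-D3(BJ)/def2-SVP. Within the carbon-bound pairing, O7-C3 and C5-C1 are about equally far along at the transition state of the substituted carbon at carbon path.

Between the two rival paths, the substituted carbon at oxygen path is favoured over the substituted carbon at carbon path, of the paths computed. Put as a single figure, the barrier in electronic energy above the separated molecules at ωB97M-V/def2-TZVP//B3LYP-D3(BJ)/def2-SVP in the gas phase of the substituted carbon at oxygen path lies 1.7 kcal/mol below that of the substituted carbon at carbon path.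

What separates the two saddle points? Take the progress of the new bonds: the mean share of their change in bond order that the two forming bonds have made at the transition state of the substituted carbon at carbon path, 33%, and that at the transition state of the substituted carbon at oxygen path, 31%, are about the same. As for where each sits along its path, the transition state is early in both paths. How evenly do the two new bonds form on each path? The synchronicity at the transition state of the substituted carbon at oxygen path, 0.78, is smaller than that at the transition state of the substituted carbon at carbon path, 0.96.

What about the two products? The reaction energy in electronic energy between the separate, relaxed molecules of the two sides at ωB97M-V/def2-TZVP//B3LYP-D3(BJ)/def2-SVP in the gas phase on the substituted carbon at oxygen path, -51.0 kcal/mol, is lower than that on the substituted carbon at carbon path, -49.3 kcal/mol. Finally, for the method that supplied the geometries, the barrier in electronic energy above the separated molecules at B3LYP-D3(BJ)/def2-SVP in the gas phase on the substituted carbon at carbon path, 9.5 kcal/mol, is higher than that on the substituted carbon at oxygen path, 6.9 kcal/mol.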